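In `O=[N+]([O-])c1ccc(/[C:6]([CH:3]=[CH2:7])=[CH:1]/[CH:9]=[C:5]=O)cc1>>O=[N+]([O-])c1ccc([C:6]2=[CH:3][CH2:7][C:5](=O)[CH:9]=[CH:1]2)cc1`, the bond to be made is C5-C7; every other bond keeps both its atoms, and what changes among them is the bond order. As drawn, from left to right, this step is a six-electron ring closure of a dienylketene to a cyclohexa-2,4-dienone. The reactant, `[CH2:7]=[CH:3]/[C:6](=[CH:1]\[CH:9]=[C:5]=O)c1ccc([N+](=O)[O-])cc1`, carries an open chain of six carbons, running C7, C3, C6, C1, C9, C5, with an oxygen at the C5 end. C7 is a terminal methylene carbon, double-bonded to C3, which bears one hydrogen. C6 bears the para-nitrophenyl ring and is double-bonded to C1, and in the drawn geometry of that double bond C3 and C9 stand on the same side. C1 and C9 each bear one hydrogen and are joined by a single bond. C5 is the ketene carbon: it bears no hydrogen and holds two double bonds, one to C9 and one to oxygen. The two ends of the chain, C5 and C7, are the atoms that meet. The product, `O=[C:5]1[CH:9]=[CH:1][C:6](c2ccc([N+](=O)[O-])cc2)=[CH:3][CH2:7]1`, is a six-membered ring in which C7 is a methylene carbon between C3 and C5, and C5 is a ketone carbon between C7 and C9. Between the two structures, C9-C1 rises to a double bond and C6-C3 rises to a double bond. C5-C9 drops to a single bond, C1-C6 drops to a single bond, and C3-C7 drops to a single bond. The structures are the gas-phase ones throughout, and a solvent model is laid on them in single-point calculations; one level serves throughout, B3LYP-D3(BJ)/def2-SVP, and the energies are electronic; every barrier is taken from the minimum at the reactant end of the path. The barrier of this step is 6.9 kcal/mol in the gas phase, 6.4 kcal/mol in a conductor-like polarizable continuum model of acetonitrile; that makes a shift of -0.5 kcal/mol. With 67 steps of this class counted, this change of medium moves the barrier by -0.4 kcal/mol in the median; -0.5 kcal/mol to -0.1 kcal/mol covers eight of ten steps; this step is one of the counted; it lies at the lower edge of that span. Where a further step of this class comes in, to get the barrier in the conductor-like model of acetonitrile, take 0.4 kcal/mol off the one in the gas phase; the margin that goes with the estimate is 0.3 kcal/mol, the farthest that the span runs from its median; what the margin covers is the shift's spread among the counted steps, not a model's error; with 0.3 kcal/mol of margin on 0.4 kcal/mol, eight cases of ten share the sign of the shift, while its size runs from -0.5 kcal/mol to -0.1 kcal/mol. For the step at hand, 6.9 kcal/mol less 0.4 kcal/mol gives 6.5 kcal/mol; the calculation in the conductor-like model of acetonitrile gives 6.4 kcal/mol, so that 0.1 kcal/mol lies between the two, inside the margin; had nothing been taken off, 0.5 kcal/mol would lie between the two.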